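`C[S@@:9]([S:3][CH3:1])=[O:4]>>[CH2:1]=[S:3].C[S:9][OH:4]`

`Brc1ccc([S@:9]([S:3][CH3:1])=[O:4])cc1>>[CH2:1]=[S:3].Brc1ccc([S:9][OH:4])cc1`

The two reactions shown share their class: either one, taken from left to right as drawn, is a syn elimination of a thiosulfinate over five centres, giving a thiocarbonyl compound and a sulfenic acid.

The single change between the two structures is the group on S9: a methyl group in the methyl member, a 4-bromophenyl group in the 4-bromophenyl member. On the left-hand side of each reaction stands one molecule, the thiosulfinate. Its S9 carries that group, a doubly bonded O4 and S3, and S3 in turn carries C1, a methyl carbon with H1 among its hydrogens. On the right-hand side stand two molecules: the thiocarbonyl compound, made up of S3 and C1 with its remaining two hydrogens, and the sulfenic acid, in which S9 carries the group and O4, and O4 carries the former H1. The right-hand side has the H1-O4 bond, which the left-hand side lacks. The H1-C1 bond and the S3-S9 bond are gone. C1-S3 rises to a double bond, and S9-O4 drops to a single bond. The changed group sits directly on S9, an atom whose bonds change, on the left-hand side and on the right-hand side alike. In the 4-bromophenyl member a ring carbon is the atom bonded to S9, and the bromine stands further off, on the ring carbon para to it.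

In the solvent model no structure is relaxed again: reactants and products stand as optimised in the gas phase; either member's reaction energy is a difference between the separate, relaxed molecules of the two sides: right-hand side less left-hand side; neither the kind of energy nor the level changes: each number is an electronic reaction energy at B3LYP-D3(BJ)/def2-SVP; lower means further towards the negative; at 1.0 kcal/mol or less apart, two reaction energies are too close to call. In the gas phase the methyl member shows a reaction energy of 21.3 kcal/mol, the 4-bromophenyl member one of 20.7 kcal/mol; neither is named as the lower, since 0.6 kcal/mol is too close to call. In a conductor-like polarizable continuum model of acetonitrile, 19.9 kcal/mol is computed as the reaction energy of the methyl member, 18.4 kcal/mol as that of the 4-bromophenyl member; the difference comes to 1.5 kcal/mol, and the lower value belongs to the 4-bromophenyl member. Run the 4-bromophenyl member's reaction forwards and the methyl member's backwards, on paper: the energy of that exchange is the 4-bromophenyl member's reaction energy less the methyl member's. The methyl member's reaction energy shifts by -1.4 kcal/mol between the gas phase and the conductor-like model of acetonitrile; the 4-bromophenyl member's shifts by -2.3 kcal/mol; the difference was -0.6 kcal/mol and becomes -1.5 kcal/mol: a change of 0.9 kcal/mol. For this class the count runs over 64 pairs, which draw on 51 reactions: 0.5 kcal/mol is the median size of a difference's change, 2.3 kcal/mol that of a reaction energy's shift; in eight pairs out of ten the change is 1.2 kcal/mol or less; a lower member is named in the gas phase in 52 pairs; in the conductor-like model of acetonitrile that member stays lower in 47, gives way in none, and the call is too close in 5; the pairs counted for the class include this pair. For a pair of the class that was not counted, the difference in the gas phase is kept as the estimate in the conductor-like model of acetonitrile, with 1.2 kcal/mol either way covering eight cases out of ten; in 47 of the 52 ranked pairs the lower member stays the same; single reaction energies are shifted at least twice as much, 2.3 kcal/mol against 0.5 kcal/mol in the median; the accuracy of the continuum model is not what these counts test. Held against that rule, this pair's difference changes by 0.9 kcal/mol, within the rule's 1.2 kcal/mol; no ranking can be given in the gas phase; in the conductor-like model of acetonitrile the 4-bromophenyl member is the lower.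

How often such an estimate holds was counted on some computed cases of the class; for further cases it may hold less often.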